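How far can a class's median stand in for one of its members? Notes to self on a test case, worked from the drawings toward the numbers.

The case is `[H]/N=[C:4]1/[C:5](=O)[NH:1][CH2:2]1>>[NH:1]=[CH2:2].N=[C:4]=[C:5]=O`. The reactant `[H]/N=[C:4]1/[C:5](=O)[NH:1][CH2:2]1` is a ring of four atoms: N1, C2, C4 and C5. C5 carries the ring's oxygen, C4 carries the imine nitrogen outside the ring, C2 is the methylene carbon and N1 bears one hydrogen. The products are `[CH2:2]=[NH:1]` and `N=[C:4]=[C:5]=O`, so the ring has to come apart into two pieces. C2-C4 breaks and N1-C5 breaks. What stays bonded is C2-N1, which rises to a double bond in the small imine, and C5-C4, which rises to a double bond in the cumulene fragment. The four reacting atoms are the ring atoms themselves, and they form a ring of four atoms at the transition state.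

What counts as the class, and over what are its numbers counted? What makes these reactions one class: C2-C4 and N1-C5 break, and C5-C4 and C2-N1 change their bond order; one reactant molecule; the RGD1 data set, computed anew at B3LYP-D3(BJ)/def2-SVP. Nothing else is shared by rule. The numbers of the class are counted over the 40 reactions of this class from the RGD1 data set that we have computed anew, each with a path of our own that joins its two ends.

Lengths come before energies. How stretched are the two breaking bonds at the saddle points of the class? For the carbon-carbon bond the card has a median C2-C4 length of 1.87 Å at the transition states of the class and a 10th-percentile C2-C4 length of 1.69 Å. For the nitrogen-carbon bond it has a median N1-C5 length of 2.20 Å and a 10th-percentile N1-C5 length of 1.61 Å.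

Now the card's estimates for my own molecule, bond by bond. On the carbon-carbon side, the class card's estimate of 1.85 Å for C2-C4 at the transition state, made without this reaction, came out 0.45 Å too short. On the other side, the class card's estimate of 2.26 Å for N1-C5 at the transition state, made without this reaction, came out 0.23 Å too long. The optimised saddle point itself has C2-C4 at 2.30 Å and N1-C5 at 2.03 Å at the transition state.

Which of the two breaking bonds has gone further there? A convention is needed for that: by bond order is meant the Wiberg bond order in the IAO basis, at B3LYP-D3(BJ)/def2-SVP. By that measure, at the transition state, N1-C5 and C2-C4 are about equally far along. Where on the path does the saddle point lie? In the calculation, this is a late transition state.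

On to the energies, and the convention for them gets fixed once: the level is ωB97M-V/def2-TZVP//B3LYP-D3(BJ)/def2-SVP in the gas phase and the energies are given in electronic energy, unless something else is named; a barrier is counted from the minimum at the reactant end of the path.

The anchor is a median barrier of the class of 51.0 kcal/mol in electronic energy above the minimum at the reactant end of the path. It is a median, and it is not this reaction's barrier. Toward the upper end of the spread the card has a 90th-percentile barrier of the class of 75.7 kcal/mol.

What does the card say for this ring, and how far off is it? Here the class card's estimate of 50.1 kcal/mol for the barrier in electronic energy above the minimum at the reactant end of the path at ωB97M-V/def2-TZVP//B3LYP-D3(BJ)/def2-SVP in the gas phase, made without this reaction, came out 23.0 kcal/mol too low. How good is the card at this game over its own members? The count gives a mean absolute error of 11.5 kcal/mol for the card's own estimate of the barrier in electronic energy (the median of the other members), each member left out in turn.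

Last, the molecule's own computed energies. From ring to the two fragments the path has a reaction energy of 60.3 kcal/mol in electronic energy between the minima at the two ends of the path at ωB97M-V/def2-TZVP//B3LYP-D3(BJ)/def2-SVP in the gas phase. For the climb to the saddle point the calculation finds a 73.1 kcal/mol barrier in electronic energy above the minimum at the reactant end of the path at ωB97M-V/def2-TZVP//B3LYP-D3(BJ)/def2-SVP in the gas phase.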